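I start where the forecaster started. The forecaster thought of an acetyl carbon hopping from one nitrogen to its neighbour. I write the step down before going on: `C[C:5](=O)[NH:4][N:7]=[CH2:3]>>C[C:5](=O)[N+:7](=[CH2:3])[NH-:4]`.

What do the drawn structures tell me? In `[CH2:3]=[N:7][NH:4][C:5](C)=O` the acetyl carbon C5 is bonded to N4. N4 bears a hydrogen and is bonded to N7. N7 is doubly bonded to the methylene carbon C3. In `[CH2:3]=[N+:7]([NH-:4])[C:5](C)=O` the acetyl group stands on N7. N7 now has a formal positive charge. N4 keeps its hydrogen and has a formal negative charge. So N4-C5 breaks. C5-N7 forms. The link between the two nitrogens is drawn the same on both sides. The reacting atoms C5, N4 and N7 make a ring of three atoms at the transition state.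

Now the forecaster's reasoning, step by step. The forecaster pictured C5 bridging both nitrogens, partly bonded to each. It reasoned that the reactant enjoys conjugation between the N4 lone pair and the carbonyl group. It reasoned that the product would have given that conjugation up. The forecaster judged that opposite charges on neighbouring nitrogens should be costly with no medium around them. The forecaster concluded that the product should lie high above the reactant, so the transition state should look like the product. It thought that a bridging carbonyl carbon with two partial bonds would overlap poorly and would add its own cost. From both points the forecaster expected a barrier beyond thermal reach. For the geometry, the forecaster inferred that the new bond should already be fairly tight. It expected the old bond to be stretched past its amide value.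

That is the forecast. I turn to the calculation and take geometry first.

I begin with the bond that forms. The optimised saddle point has C5-N7 at 1.59 Å at the transition state. On that distance, the forecast of 1.70 Å for C5-N7 was 0.11 Å too long, which counts as a hit. For reference, the path arrives at C5-N7 at 1.51 Å at the product end of the path.

Next, the bond that breaks. It sets out as N4-C5 at 1.38 Å at the reactant end of the path. At the saddle point I find N4-C5 at 1.82 Å at the transition state. The forecast of 1.80 Å for N4-C5 was 0.02 Å too short, which counts as a hit.

How far have the bonds come? I need a convention before I answer: by bond order is meant the Wiberg bond order in the IAO basis, by charge the IAO charge, at B3LYP-D3(BJ)/def2-SVP. With that fixed, C5-N7 stands at 72% of its change in bond order at the transition state. Likewise, N4-C5 stands at 60% of its change in bond order. I also note that on average the two forming and breaking bonds stand at 66% of their change in bond order. As for the course of the path, along the path the bonds change in one stage. Where the saddle point lies is now the question, and the blind forecast that the transition state would be late holds: this is a late transition state.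

I check the charges on the two nitrogens, each against its starting value. N4 begins with -0.21 e on N4 at the reactant end of the path and carries -0.46 e on N4 at the transition state. N7 begins with -0.17 e on N7 at the reactant end of the path and carries 0.01 e on N7 at the transition state.

Now the energies. The convention comes once: barriers are counted from the minimum at the reactant end of the path; unless something else is named they are given in electronic energy, in the gas phase, at ωB97M-V/def2-TZVP//B3LYP-D3(BJ)/def2-SVP. I take the two ends of the path and get a 38.3 kcal/mol reaction energy in electronic energy between the minima at the two ends of the path at ωB97M-V/def2-TZVP//B3LYP-D3(BJ)/def2-SVP in the gas phase. Then the climb. On the level of the geometries the computed value is a barrier of 64.3 kcal/mol in electronic energy above the minimum at the reactant end of the path at B3LYP-D3(BJ)/def2-SVP in the gas phase. A second functional on the same structures yields a barrier of 62.8 kcal/mol in electronic energy above the minimum at the reactant end of the path at M06-2X/def2-TZVP//B3LYP-D3(BJ)/def2-SVP in the gas phase. The reference value is a barrier of 62.9 kcal/mol in electronic energy above the minimum at the reactant end of the path at ωB97M-V/def2-TZVP//B3LYP-D3(BJ)/def2-SVP in the gas phase. Against that number, the blind forecast of 58.0 kcal/mol for the barrier in electronic energy above the minimum at the reactant end of the path at ωB97M-V/def2-TZVP//B3LYP-D3(BJ)/def2-SVP in the gas phase was 4.9 kcal/mol too low.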